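`C[Si](C)(C)Cc1ccc[c:3]([N:4]=[N+:6]=[N-:1])[n:2]1>>C[Si](C)(C)Cc1ccc[c:3]2[n:4][n:6][n:1][n:2]12`

`c1cc(-c2ccoc2)[n:2][c:3]([N:4]=[N+:6]=[N-:1])c1>>c1cc(-c2ccoc2)[n:2]2[n:1][n:6][n:4][c:3]2c1`

Taken from left to right as drawn, the one reaction is an azide-tetrazole ring closure and so is the other.

The single change between the two structures is one substituent: a (trimethylsilyl)methyl group in the (trimethylsilyl)methyl member, a 3-furyl group in the 3-furyl member. On the left-hand side of each reaction stands a pyridine ring with the ring nitrogen N2. An azide chain, N4, N6 and N1 in that sequence, is attached through N4 to the ring carbon C3, a neighbour of N2; N6 carries the positive formal charge and the terminal N1 the negative one. On the right-hand side stands a neutral bicycle: a five-membered tetrazole ring of C3, N4, N6, N1 and N2 is fused to the six-membered ring along N2-C3. The new bond is N2-N1, which closes that ring. The drawing shows no bond broken. C3-N4 gains double-bond character, and N4-N6 and N6-N1, drawn double in the azide, become bonds of the tetrazole ring. The changed group stands on the ring carbon that flanks N2 opposite C3. That carbon is a direct neighbour of N2, the atom that receives the new bond, on the left-hand side and on the right-hand side alike.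

In the solvent model no structure is relaxed again: reactants and products stand as optimised in the gas phase; the level B3LYP-D3(BJ)/def2-SVP and electronic energy are common to the four reaction energies; right-hand side less left-hand side, taken between the reactant and the product, each at its lowest located minimum: that is either member's reaction energy; lower means more negative or less positive, and a lower member is named only where the two differ by more than 1.0 kcal/mol.

In the gas phase the reaction energy of the (trimethylsilyl)methyl member is -1.4 kcal/mol and that of the 3-furyl member 0.0 kcal/mol; the difference comes to 1.4 kcal/mol, and the lower value belongs to the (trimethylsilyl)methyl member.

In a conductor-like polarizable continuum model of toluene, -4.4 kcal/mol is computed as the reaction energy of the (trimethylsilyl)methyl member, -2.3 kcal/mol as that of the 3-furyl member; the (trimethylsilyl)methyl member's reaction energy is the lower of the two, by 2.1 kcal/mol.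

On paper, the 3-furyl member's reaction forwards and the (trimethylsilyl)methyl member's backwards add up to an exchange, whose energy is the 3-furyl member's reaction energy less the (trimethylsilyl)methyl member's.

On going from the gas phase to the conductor-like model of toluene the reaction energy of the (trimethylsilyl)methyl member shifts by -3.0 kcal/mol, the one of the 3-furyl member by -2.3 kcal/mol: the difference goes from +1.4 kcal/mol to +2.1 kcal/mol, a change of 0.7 kcal/mol.

In this class, where 217 pairs of 176 reactions are counted, a reaction energy shifts by 3.1 kcal/mol in the median, a difference by 0.2 kcal/mol (sizes only); eight in ten differences change by 0.4 kcal/mol at most; 57 pairs can be ranked in the gas phase, and in the conductor-like model of toluene the ranking is unchanged in 47, reversed in none and lost, as too close, in 10; this pair is part of that count.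

For a pair of the class that was not counted, take the difference in the conductor-like model of toluene to be its value in the gas phase: within 0.4 kcal/mol of that value eight times out of ten; of the 57 ranked pairs the ranking survives in 47; the 0.2 kcal/mol of a difference compares with 3.1 kcal/mol for a reaction energy on its own: at least double; agreement between the two settings is counted; the accuracy of the continuum model is a separate matter.

Carried over unchanged, this pair's difference would be off by 0.7 kcal/mol, outside the 0.4 kcal/mol allowed; in the gas phase as in the conductor-like model of toluene, the lower reaction energy belongs to the (trimethylsilyl)methyl member.

How often such an estimate holds was counted on some computed cases of the class; for further cases it may hold less often.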